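`[BH3-:3][NH3+:7].C[C:1](C(F)(F)F)=[O:9]`

Take the two ketones as you would draw them. C1 carries a double bond to O9, a methyl group and one other group: trifluoromethyl in `C[C:1](=[O:9])C(F)(F)F`, isopropyl in `C[C:1](=[O:9])C(C)C`. The partner in both is `[BH3-:3][NH3+:7]`, with H3 on B3 and H7 on N7. Which bonds must change? H3-C1 and H7-O9 form, B3-H3 and H7-N7 break, and C1-O9 drops to a single bond. The group that varies sits directly on C1, an atom that gains a bond.

What would you expect from that alone? The forecaster reasoned that delivery of hydride to C1 would be the key event. It thought the trifluoromethyl group would pull density out of the carbonyl and leave C1 hungrier for hydride. The isopropyl group was expected to release electrons and do the opposite. The forecaster judged that this electronic effect would outweigh any difference in size between the groups. The forecaster concluded that the trifluoromethyl member would have the lower barrier and that the gap would be clear.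

Energies now: barriers are counted from the separated molecules; unless something else is named they are given in electronic energy, in the gas phase, at ωB97M-V/def2-TZVP//B3LYP-D3(BJ)/def2-SVP. As for the direction, the blind forecast that the trifluoromethyl member would have the lower barrier holds: the barrier in electronic energy above the separated molecules at ωB97M-V/def2-TZVP//B3LYP-D3(BJ)/def2-SVP in the gas phase for the trifluoromethyl member, 0.7 kcal/mol, is lower than that for the isopropyl member, 5.8 kcal/mol. The blind forecast of 7.0 kcal/mol for the gap by which the trifluoromethyl member would lie below the other, both barriers taken in electronic energy above the separated molecules at ωB97M-V/def2-TZVP//B3LYP-D3(BJ)/def2-SVP in the gas phase, came out 1.9 kcal/mol too large, which counts as a hit. What does the swap on C1 do to the barrier, read from one member to the other? The barrier in electronic energy above the separated molecules at ωB97M-V/def2-TZVP//B3LYP-D3(BJ)/def2-SVP in the gas phase of the isopropyl member lies 5.1 kcal/mol above that of the trifluoromethyl member.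

Now open up each transition state and ask how far its bonds have come. Bond orders are Wiberg bond orders in the IAO basis, at B3LYP-D3(BJ)/def2-SVP. Where do the two stand on the path? The transition state is early in both members.

Begin at C1, where the group sits, with H3-C1 and B3-H3, the two bonds that pass H3 across. The two members are about the same in the share of its change in bond order that H3-C1 has made and the share of its change in bond order that B3-H3 has made, all at the transition state. Inside a single member, at the transition state of the isopropyl member, B3-H3 and H3-C1 are about equally far along.

Now follow H7 on its way from N7 to O9. At the oxygen end, the share of its change in bond order that H7-O9 has made at the transition state of the isopropyl member, 35%, is larger than that at the transition state of the trifluoromethyl member, 26%. At the nitrogen end, the share of its change in bond order that H7-N7 has made at the transition state of the trifluoromethyl member, 26%, is smaller than that at the transition state of the isopropyl member, 34%. How do the two H7 bonds compare inside each member? H7-O9 and H7-N7 are about equally far along at the transition state of the trifluoromethyl member, and H7-O9 and H7-N7 are about equally far along at the transition state of the isopropyl member.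

And how do the H3 bonds stand against the H7 bonds? At the transition state of the trifluoromethyl member, B3-H3 is further along than H7-O9, and H3-C1 is further along than H7-N7 at the transition state of the trifluoromethyl member. B3-H3 is further along than H7-N7 at the transition state of the trifluoromethyl member.

How far has the whole set of bonds come? On average the four forming and breaking bonds stand at 34% of their change in bond order at the transition state of the trifluoromethyl member, and on average the four forming and breaking bonds stand at 39% of their change in bond order at the transition state of the isopropyl member. How evenly do they change? The synchronicity at the transition state of the isopropyl member, 0.92, is larger than that at the transition state of the trifluoromethyl member, 0.84. Where does the step end? The reaction energy in electronic energy between the separate, relaxed molecules of the two sides at ωB97M-V/def2-TZVP//B3LYP-D3(BJ)/def2-SVP in the gas phase for the trifluoromethyl member, -28.9 kcal/mol, is lower than that for the isopropyl member, -19.3 kcal/mol. One energy comparison remains: the barrier in electronic energy above the separated molecules at B3LYP-D3(BJ)/def2-SVP in the gas phase for the isopropyl member, 0.1 kcal/mol, is higher than that for the trifluoromethyl member, -5.6 kcal/mol.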